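Start with what sits on the reacting atoms in `[H]/N=N\[CH:6]([OH:5])[CH2:7]C>>C[CH3:7].[H]/N=N\[CH:6]=[O:5]`. On the left stands one neutral molecule, `[H]/N=N\[CH:6]([OH:5])[CH2:7]C`, and its centre is C6. You can read four things on C6: a hydroxyl group, made of O5 and H5; an ethyl group, joined through its methylene carbon C7; a diazenyl group, joined through nitrogen; and one hydrogen. C7 carries two hydrogens and a methyl group. On the right stand two molecules: ethane, `CC`, and the carbonyl compound `[H]/N=N\C=O`. What is called its class here: steps of two public data sets, computed anew, whose bonds form, break and change in order between the same elements and in the same pattern as this one's.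

Which bonds change? Two break, one forms and one changes its order. H5 is on O5 on the left and on C7 on the right, so the H5-O5 bond breaks and the C7-H5 bond forms. What about the link between the two carbons? C7-C6 breaks, and the one molecule becomes two. C6-O5 rises to a double bond. And what stays as drawn? The diazenyl group keeps its nitrogen-nitrogen double bond and its bond to C6, C6 keeps its hydrogen, and C7 keeps its methyl group and its two hydrogens. What is new on the right? C6 now bears a doubly bonded O5 in place of the hydroxyl and ethyl groups, a formyl carbon on the diazenyl group, and C7 bears the former H5 in place of C6. Now the saddle point: there the reacting atoms H5, O5, C6 and C7 form a ring of four atoms.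

The geometries come from B3LYP-D3(BJ)/def2-SVP; the barriers, electronic energies in the gas phase, count from the minimum at the reactant end of the path. -0.4 kcal/mol: by so much this step's barrier moves from M06-2X/def2-TZVP, 94.1 kcal/mol, to ωB97M-V/def2-TZVP, 93.7 kcal/mol. The 194 steps of its class computed alike show -0.3 kcal/mol in the median for that change, eight of ten between -1.2 kcal/mol and 0.0 kcal/mol: this step lies inside that span. The class's median move, -0.3 kcal/mol, is small: what counts on a next step of this class computed alike is the allowance: the barrier at M06-2X/def2-TZVP with the median added came within 0.9 kcal/mol of the barrier at ωB97M-V/def2-TZVP in eight of ten or more of these steps. On this step itself 94.1 kcal/mol with the median added gives 93.8 kcal/mol, 0.1 kcal/mol from the 93.7 kcal/mol at ωB97M-V/def2-TZVP: within that allowance; taken as it is, the barrier at M06-2X/def2-TZVP misses that at ωB97M-V/def2-TZVP by 0.4 kcal/mol; this step is itself among the 194 steps counted.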